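Bonds to make and break in `C[C:7](=[O:8])/[CH:9]=[C:1](/c1ccc(C(F)(F)F)cc1)[CH3:2]>>C/[C:7]([OH:8])=[CH:9]/[C:1](c1ccc(C(F)(F)F)cc1)=[CH2:2]`: H2-O8 forms, H2-C2 breaks. As drawn, from left to right, this step is a [1,5] sigmatropic shift of hydrogen from a methyl group, cis to the carbonyl group, to the oxygen of an enone or enal, giving a dienol.

Note to self: read the left side atom by atom. The reactant is a neutral open-chain enone. C7 is the carbonyl carbon, and its three partners are O8, a methyl group and C9. C9 bears one hydrogen and is double-bonded to C1. C1 bears no hydrogen: its partners are C9, the methyl carbon C2 and a benzene ring, and that ring has a trifluoromethyl group para to C1. C2 holds three hydrogens, and H2 is one of them. O8 holds no hydrogen on the left, and C7 is its one partner.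

Now the change. H2 passes from C2 to O8, the two ends of a chain of five heavy atoms: C2, C1, C9, C7, O8. C2-C1 rises to a double bond and C1-C9 drops to a single bond. C9-C7 rises to a double bond and C7-O8 drops to a single bond.

On the right stands a neutral open-chain dienol. C2 is a methylene end with two hydrogens, double-bonded to C1. The two double bonds lie on either side of C1-C9. O8 is a hydroxyl oxygen on C7, at the end of the diene opposite C2.

Barriers are told in electronic energy, at B3LYP-D3(BJ)/def2-SVP; as its zero a barrier has the reactant at its lowest located minimum; the geometries are those optimised in the gas phase, and a solvent model enters by single-point energies on them. This step's barrier is 26.3 kcal/mol in the gas phase and 27.8 kcal/mol in a conductor-like polarizable continuum model of acetonitrile: the change of medium shifts the barrier by +1.5 kcal/mol. In the class as counted, 169 steps, the shifts centre on a median of +1.1 kcal/mol, with eight of ten inside +0.7 kcal/mol to +1.5 kcal/mol; this step belongs to those counted and lies at the upper edge of that span. With a further step of the class in view, the estimate of the barrier in the conductor-like model of acetonitrile is the value in the gas phase plus 1.1 kcal/mol; the margin on that is 0.4 kcal/mol, the farthest that the span runs from its median; the margin is on the shift alone, not on how true the continuum model is. For the step at hand, 26.3 kcal/mol plus 1.1 kcal/mol gives 27.4 kcal/mol; the calculation in the conductor-like model of acetonitrile gives 27.8 kcal/mol, so that 0.4 kcal/mol lies between the two, inside the margin; with nothing added the gap would be 1.5 kcal/mol.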